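`CC(=O)[NH:2][CH:8]=[CH2:3]`

Three atoms make up the ring in which the bonds change at the saddle point: N2, C8 and C3. A sceptic begins by reading what is drawn. The reactant `CC(=O)[NH:2][CH:8]=[CH2:3]` carries an acetyl group on N2, and N2 is bonded to C8, which is doubly bonded to the methylene end C3. In the product `CC(=O)[N@@H+:2]1[CH2:3][CH-:8]1` the same nitrogen is bonded to both carbons. The bond N2-C3 forms. The bond C8-C3 drops to a single bond. As drawn, N2 in the product bears a positive formal charge and C8 a negative one, while the reactant has no formal charges at all.

What has to be known next? How high is the saddle point between these two structures, and where does the product lie against the reactant? And once a height is named, how much does it move when the same structures are evaluated at another level?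

Any answer needs a convention, stated once: unless something else is named, an energy here is an electronic energy at B3LYP-D3(BJ)/def2-SVP in the gas phase, and a barrier is counted from the minimum at the reactant end of the path. The geometries were found at that level, so it comes before the others. For the climb, the calculation finds an 87.2 kcal/mol barrier in electronic energy above the minimum at the reactant end of the path at B3LYP-D3(BJ)/def2-SVP in the gas phase. For the product end, the same treatment yields a reaction energy in electronic energy between the minima at the two ends of the path at B3LYP-D3(BJ)/def2-SVP in the gas phase that comes to 79.3 kcal/mol.

One level gives one number. What do the other levels say of the same saddle point and the same minima?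

Take the other two levels one after another. The next result is an 85.8 kcal/mol barrier in electronic energy above the minimum at the reactant end of the path at M06-2X/def2-TZVP//B3LYP-D3(BJ)/def2-SVP in the gas phase. How does that stand against the starting value? Computed side by side, in electronic energy in the gas phase, the change from B3LYP-D3(BJ)/def2-SVP to M06-2X/def2-TZVP//B3LYP-D3(BJ)/def2-SVP lowers the barrier, counted from the minimum at the reactant end of the path, by 1.4 kcal/mol. The product end comes with a reaction energy in electronic energy between the minima at the two ends of the path at M06-2X/def2-TZVP//B3LYP-D3(BJ)/def2-SVP in the gas phase that comes to 73.8 kcal/mol.

Then the third level. Its single points lead to an 85.1 kcal/mol barrier in electronic energy above the minimum at the reactant end of the path at ωB97M-V/def2-TZVP//B3LYP-D3(BJ)/def2-SVP in the gas phase. For the product there is a reaction energy in electronic energy between the minima at the two ends of the path at ωB97M-V/def2-TZVP//B3LYP-D3(BJ)/def2-SVP in the gas phase that comes to 73.7 kcal/mol. The remaining question is the size of the shift in the barrier against the level of the geometries, and here in electronic energy in the gas phase, the change from B3LYP-D3(BJ)/def2-SVP to ωB97M-V/def2-TZVP//B3LYP-D3(BJ)/def2-SVP lowers the barrier, counted from the minimum at the reactant end of the path, by 2.1 kcal/mol.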